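`C[O:8][CH2:5][C@H:1](O)[CH2:7]N`

I start from the ring of four atoms in which the bonds change: C1, C7, C5 and O8. That ring is where I keep my eyes, so I name its corners now. Here is the reaction as drawn: `C[O:8][CH2:5][C@H:1](O)[CH2:7]N>>C[O:8][C@H:1](O)[CH2:5][CH2:7]N`. I read the left side atom by atom. C1 carries the hydroxyl group and is bonded to C5 and C7. C7 carries the amino group. C5 is bonded to O8, and O8 carries the methyl group. Now the right side. C1 still carries the hydroxyl group, and it is bonded to C5 and O8. C7 is bonded to C5 and still carries the amino group. O8 still carries the methyl group. C1 and C5 are bonded on both sides.

I count the changes. Two bonds break: C1-C7 and C5-O8. Two bonds form: C5-C7 and C1-O8. Each side of the ring is one of these four bonds. That settles the bookkeeping. Three things stay open: the place of the transition state, its height, and the sequence of the bonds.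

I fix my terms now. Unless something else is named, an energy here is an electronic energy at B3LYP-D3(BJ)/def2-SVP in the gas phase, and a barrier is counted from the minimum at the reactant end of the path. The bond orders are of Wiberg's kind, in the IAO basis and the charges are IAO charges.

I walk the path from the reactant end. The two bonds to watch are C1-C7 and C5-O8. At 3% of the stretch of the path in which the bonds change the electronic energy at B3LYP-D3(BJ)/def2-SVP in the gas phase is 27.4 kcal/mol above the minimum at the reactant end of the path, with C5-C7 at 2.50 Å (bond order 0.02), C1-O8 at 2.52 Å (0.03), C1-C7 at 1.86 Å (0.82), C5-O8 at 1.54 Å (0.90).

Where does the transition state lie? The transition state comes at 43% of the stretch of the path in which the bonds change. How far have the bond changes come there? Judged by how far the bond changes have come at the transition state, 50% on average (under 40% early, over 60% late), the transition state is central; the per cent of the stretch says where it lies on the way, which is another measure. How high is that point? The calculation gives a barrier in electronic energy above the minimum at the reactant end of the path at B3LYP-D3(BJ)/def2-SVP in the gas phase that comes to 87.7 kcal/mol. Beside it stands a barrier in electronic energy above the minimum at the reactant end of the path at ωB97M-V/def2-TZVP//B3LYP-D3(BJ)/def2-SVP in the gas phase that comes to 93.8 kcal/mol.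

The path runs in one stage. Do the four bonds change together or one after the other? Along the path C5-C7 lags behind C1-C7, and along the path C5-O8 changes before C5-C7. Between the two new bonds, along the path C5-C7 changes before C1-O8.

Next I check C5-C7 and C1-O8, the two new bonds. At 52% of the stretch of the path in which the bonds change the electronic energy at B3LYP-D3(BJ)/def2-SVP in the gas phase is 83.2 kcal/mol above the minimum at the reactant end of the path, with C5-C7 at 1.99 Å (bond order 0.56), C1-O8 at 2.38 Å (0.22), C1-C7 at 2.35 Å (0.12), C5-O8 at 2.24 Å (0.09). At 52% of that stretch the path is not yet at its end: the energy there lies 90.1 kcal/mol above the minimum at the product end of the path. The reaction has a reaction energy in electronic energy between the minima at the two ends of the path at B3LYP-D3(BJ)/def2-SVP in the gas phase that comes to -6.9 kcal/mol.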